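`C=[C:4]1[O:7][C:6](=O)[C@@:2]1(C)C(=O)N(C)C>>C=[C:4]=[C:2](C)C(=O)N(C)C.O=[C:6]=[O:7]`

`C=[C:4]1[O:7][C:6](=O)[C@@:2]1(C)c1ccccn1>>C=[C:4]=[C:2](C)c1ccccn1.O=[C:6]=[O:7]`

As drawn, from left to right, either reaction is a loss of carbon dioxide from a 4-alkylidene beta-lactone to an allene.

What stays the same in both: a four-membered ring with one oxygen in it, a carbonyl group on one ring carbon and an exocyclic double bond to a methylene end on another. Going round the ring by labels, C2 is bonded to C4 and to C6, and O7 bridges C4 and C6. C6 carries the carbonyl oxygen, C4 carries the methylene end, and C2 carries a methyl group plus the group that varies.

Same bond changes in each reaction. Two ring bonds break, C2-C6 and O7-C4, and the ring falls into two molecules. C2-C4 rises to a double bond, and C6-O7 rises to a double bond.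

The changed group sits directly on C2, a reacting atom. The dimethylcarbamoyl member has a dimethylcarbamoyl group there, attached through its carbonyl carbon. The 2-pyridyl member has a 2-pyridyl ring there, attached through the ring carbon next to the nitrogen.

Products: C6, O7 and the carbonyl oxygen leave as carbon dioxide. The other product is an allene, with C4 as its middle carbon, the methylene end on one side and C2 on the other, still carrying the methyl group and the varied group.

No structure is optimised anew in the solvent model: the geometries are the gas-phase ones; the barriers are given in electronic energy, all of them at B3LYP-D3(BJ)/def2-SVP; a barrier means, for both members, the height above the reactant at its lowest located minimum; at 1.0 kcal/mol or less a gap counts as too close to call.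

In the gas phase, the dimethylcarbamoyl member has a barrier of 46.4 kcal/mol and the 2-pyridyl member one of 47.6 kcal/mol; the gap is 1.2 kcal/mol, and the lower barrier is the dimethylcarbamoyl member's.

For the dimethylcarbamoyl member the barrier in a conductor-like polarizable continuum model of toluene is 44.7 kcal/mol, for the 2-pyridyl member it is 45.8 kcal/mol: the dimethylcarbamoyl member has the lower barrier, by 1.1 kcal/mol.

The barriers move by -1.7 kcal/mol for the dimethylcarbamoyl member and by -1.8 kcal/mol for the 2-pyridyl member between the gas phase and the conductor-like model of toluene: the gap (the 2-pyridyl member's barrier less the dimethylcarbamoyl member's) goes from +1.2 kcal/mol to +1.1 kcal/mol and so moves by 0.1 kcal/mol.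

Over 48 counted pairs, made of 48 reactions of this class, a gap moves by 0.7 kcal/mol in the median where a barrier moves by 1.3 kcal/mol (sizes alone), and by 1.3 kcal/mol or less in eight pairs of ten; of the 35 pairs whose gap is called in the gas phase, the order in the conductor-like model of toluene is the same in 32, the reverse in none and too close to call in 3; the count takes in this pair too.

If a further pair of this class is in question, carry the gap over from the gas phase to the conductor-like model of toluene unchanged and allow 1.3 kcal/mol, which covers eight cases of ten; a barrier by itself moves by 1.3 kcal/mol in the median, more than a gap (0.7 kcal/mol) but less than twice as far; what is counted is what the change of medium does to a pair's gap, not the error of the continuum model.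

The gap of this pair moves by 0.1 kcal/mol, which lies within the 1.3 kcal/mol that covers eight cases of ten; and the order stands: the lower barrier is the dimethylcarbamoyl member's in the gas phase and in the conductor-like model of toluene.

How often such an estimate holds was counted on some computed cases of the class; for further cases it may hold less often.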